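`C[C:1]1(C)[CH:8]=[C:5](c2ccc(C#N)cc2)[CH:9]=[CH:3][S:6]1`

Two methyl groups sit on C1, right beside the ring sulfur S6, and a phenyl ring with a cyano group para to its point of attachment sits on C5, as you can read from the reaction as drawn: `C[C:1]1(C)[CH:8]=[C:5](c2ccc(C#N)cc2)[CH:9]=[CH:3][S:6]1>>C[C:1](C)=[CH:8]/[C:5](c1ccc(C#N)cc1)=[CH:9]\[CH:3]=[S:6]`. The step drawn here, read from left to right, is a six-electron ring opening of a 2H-thiopyran, in which the bond from sulfur to the saturated ring carbon breaks, to an open-chain thiocarbonyl compound with a cis middle double bond.

What is the molecule on the left? It is a six-membered ring of five carbons and one sulfur. Walk round it from S6 and you meet C1, C8, C5, C9 and C3, and C3 is bonded back to S6. C8, C9 and C3 each carry one hydrogen, and S6 carries none. C1 carries no hydrogen at all: its four neighbours are S6, C8 and the two methyl carbons.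

And the molecule on the right? It is an open chain with C1 at one end and S6 at the other. Which bond is gone? S6-C1 breaks. Which pairs of atoms are newly bonded? You will find none on the right that were apart on the left. What about the bonds along the chain? S6-C3 rises to a double bond. C1-C8 rises to a double bond. C5-C9 rises to a double bond. C8-C5 drops to a single bond. C9-C3 drops to a single bond.

What do you see at the two chain ends? S6 has C3 as its one neighbour, and C3 keeps its hydrogen beside that sulfur. C1 has three neighbours, C8 and the two methyl carbons.

One set of geometries, optimised at B3LYP-D3(BJ)/def2-SVP, serves both levels; the energies are electronic, in the gas phase; reaction energies are differences between the reactant and the product, each at its lowest located minimum. The reaction energy of this step is 16.5 kcal/mol at M06-2X/def2-TZVP, 18.1 kcal/mol at ωB97M-V/def2-TZVP; the shift is +1.6 kcal/mol. Among the 290 steps counted for this class, the shift has a median of +1.4 kcal/mol, eight of ten from +0.8 kcal/mol to +1.7 kcal/mol; among those counted, this step lies inside that span. On a further step of the class, add 1.4 kcal/mol to the value at M06-2X/def2-TZVP, and the result estimates its reaction energy at ωB97M-V/def2-TZVP, with a margin of 0.6 kcal/mol, as far as that span reaches from the median; it is the shift's spread that the margin measures: how near either level comes to the true value is another matter. Applied to this step, the rule turns 16.5 kcal/mol into 17.9 kcal/mol (plus 1.4 kcal/mol), against 18.1 kcal/mol at ωB97M-V/def2-TZVP; 0.2 kcal/mol apart, inside the margin.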